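In `CCC[C:4]1=[CH:6][C@@H:2](C)[O:7][C:9](=O)[CH2:1]1`, C4 carries a propyl group and shares the ring double bond with C6, which bears a single hydrogen. Next to C6 stands C2, a stereocentre with a methyl group and a hydrogen, and C2 is bonded to the ring oxygen O7. O7 is the ester oxygen on the carbonyl carbon C9. C9 is bonded to the methylene carbon C1, and C1 is bonded to C4. The ring counts six atoms. The reaction as drawn is `CCC[C:4]1=[CH:6][C@@H:2](C)[O:7][C:9](=O)[CH2:1]1>>CCC[C:4](/[CH:6]=[CH:2]\C)=[CH2:1].O=[C:9]=[O:7]`.

What leaves the ring? A look at the two sides gives the answer: `O=[C:9]=[O:7]`, carbon dioxide, holds C9, O7 and the carbonyl oxygen. The four carbons C1, C4, C6 and C2 stay joined in a chain, with the propyl group still on C4 and the methyl group still on C2, and they make up `C=C(/C=C\C)CCC`.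

Which bonds have to go? C1-C9 breaks. C2-O7 breaks. C9 and O7 are neighbours in the ring, so these two breaks cut out that pair of atoms, and no new bond joins atoms that were apart.

What becomes of the atoms left behind? C1-C4 rises to a double bond, which makes C1 a methylene end. C6-C2 rises to a double bond. C4-C6 drops to a single bond, so one ring double bond gives way to a chain with two double bonds. O7-C9 rises to a double bond, and C9 ends up with a double bond to each of its oxygens.

What does this step cost?

Each number in a solvent rests on single points at the gas-phase geometries, in electronic energy at B3LYP-D3(BJ)/def2-SVP, and is set against the gas phase; the barrier is counted from the minimum at the reactant end of the path; up to 0.5 kcal/mol counts as about the same.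

Between `CCCC1=C[C@@H](C)OC(=O)C1` and its two products the calculation finds a barrier of 40.3 kcal/mol in the gas phase.

For acetonitrile, the conductor-like model lowers the barrier by 3.4 kcal/mol; SMD lowers it by 2.7 kcal/mol.

For toluene, the conductor-like model lowers the barrier by 1.7 kcal/mol; SMD lowers it by 1.1 kcal/mol.

In the conductor-like model the barrier comes out 1.7 kcal/mol lower in acetonitrile than in toluene.

The charges are IAO charges.

The labelled atoms are the ring atoms as drawn, C1, C2, C4, C6, O7 and C9, and the bonds that change at them are C1-C9 and C2-O7, which break, C1-C4, C6-C2 and O7-C9, which rise to double bonds, and C4-C6, which drops to a single bond.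

The labelled atoms bear 0.21 e more charge, whatever its sign, at the transition state than at the reactant end of the path.

In every 100 steps computed alike whose labelled atoms bear over 0.10 e more charge, signs aside, at the transition state, acetonitrile in the conductor-like model lowers the barrier in 71, raises it in 9 and leaves it about the same in 20: this step belongs to the 71 with the lower barrier; in SMD acetonitrile lowers this step's barrier.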